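The question is which bonds must be made and broken in the step `[H]/[N:5]=[CH:6]/[CH:7]([C:9]#N)[OH:1]>>N#[C:9][CH:6]([NH2:5])[CH:7]=[O:1]`, and what barrier two kinds of calculation on one set of geometries give it. C6-C9 and N5-H1 have to be made, and C7-C9 and O1-H1 have to be broken. Two other bonds, C7-O1 and C6-N5, change their order. A class means here the same pattern of bonds that form, break or change their order, between the same elements; its members are steps of two public data sets, computed anew.

The reactant is an open chain with no ring as drawn. N5 is an imine nitrogen, double-bonded to C6 and carrying one hydrogen of its own. C6 carries one hydrogen and is singly bonded to C7. C7 is a saturated carbon with four different neighbours: C6, a hydrogen, the hydroxyl oxygen O1 and the cyano carbon C9. O1 carries H1, the one hydrogen that changes partner. The triple bond from C9 to the cyano nitrogen stays as drawn on both sides, and the hydrogens on C6 and C7 and the one already on N5 stay where they are.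

The step holds two transfers: the cyano group passes from C7 to the neighbouring carbon C6, attached through C9, and H1 passes from O1 to N5. C7-O1 rises to a double bond, and C6-N5 drops to a single bond. At the saddle point the reacting atoms form a ring of six atoms. The product is again an open chain, now an aldehyde with a primary amino group: C7 bears O1 as a carbonyl oxygen, C6 bears the cyano group, and N5 bears two hydrogens, the former H1 among them.

On geometries from B3LYP-D3(BJ)/def2-SVP throughout: electronic energies in the gas phase, with barriers from the minimum at the reactant end of the path. The barrier of this step: 38.5 kcal/mol at M06-2X/def2-TZVP; 37.9 kcal/mol at ωB97M-V/def2-TZVP; the move, -0.6 kcal/mol. In its class, 31 steps computed alike, the same change comes to -0.4 kcal/mol in the median and to between -1.3 kcal/mol and +0.8 kcal/mol in eight of ten: this step lies inside that span. Between M06-2X/def2-TZVP and ωB97M-V/def2-TZVP the class's median move is small, -0.4 kcal/mol: on a next step of this class computed alike it is the allowance that counts: 1.2 kcal/mol around the barrier at M06-2X/def2-TZVP with the median added, as in eight of ten or more of these steps. This step's own sum, 38.1 kcal/mol, misses its barrier at ωB97M-V/def2-TZVP by 0.2 kcal/mol: within the allowance; without the median added the miss is 0.6 kcal/mol; this step is one of the 31 steps counted.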